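`O=[C:1]=[CH:7]F.Fc1cc(F)cc([CH:4]=[O:9])c1>>O=[C:1]1[C@@H:7](F)[C@H:4](c2cc(F)cc(F)c2)[O:9]1`

`CO[CH:7]=[C:1]=O.Fc1cc(F)cc([CH:4]=[O:9])c1>>CO[C@@H:7]1[C:1](=O)[O:9][C@H:4]1c1cc(F)cc(F)c1`

The pair shown is made of two reactions of a single class: from left to right as drawn, a [2+2] cycloaddition of a ketene with a carbonyl compound to a beta-lactone each time.

Both reactions start from the same aldehyde, `Fc1cc(F)cc([CH:4]=[O:9])c1`, whose aromatic ring carries two fluorine atoms, each meta to the carbon that bears the formyl group. The formyl carbon is C4 and the formyl oxygen is O9. The other molecule on the left-hand side is a ketene: `O=[C:1]=[CH:7]F` in the fluoro member and `CO[CH:7]=[C:1]=O` in the methoxy member. In each ketene, C1 is the central carbon, doubly bonded to C7 and to its own oxygen, and C7 is the terminal carbon, which carries one hydrogen and the varied group. The right-hand side of each reaction is one molecule, a beta-lactone with a four-membered ring. This product is `O=[C:1]1[C@@H:7](F)[C@H:4](c2cc(F)cc(F)c2)[O:9]1` in the fluoro member and `CO[C@@H:7]1[C:1](=O)[O:9][C@H:4]1c1cc(F)cc(F)c1` in the methoxy member. The ring runs through C1, C7, C4 and O9. The right-hand side has two bonds that the left-hand side lacks: C7-C4 and C1-O9. The double bonds C7-C1 and C4-O9 are gone: each drops to a single bond. On the right-hand side, C7 and C4 are drawn as stereocentres. One group differs between the members: the fluoro member has a fluorine atom on C7, and the methoxy member has a methoxy group, bound through its oxygen. On both sides of each reaction this group sits directly on C7, an atom whose bonds change: at the ketene terminus on the left, and on a ring carbon between C1 and C4 on the right.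

Two reaction energies within 1.0 kcal/mol of each other are too close to call; otherwise the more negative one is named as the lower; the structures of reactants and products were optimised once, at B3LYP-D3(BJ)/def2-SVP, and both levels use them; the reaction energies compared are electronic ones, for the gas phase; one definition serves both members: right-hand side less left-hand side, taken between the separate, relaxed molecules of the two sides. At B3LYP-D3(BJ)/def2-SVP the reaction energy of the fluoro member is -40.0 kcal/mol and that of the methoxy member -37.9 kcal/mol: a difference of 2.1 kcal/mol, and the fluoro member lies lower. At ωB97M-V/def2-TZVP, -42.1 kcal/mol is computed as the reaction energy of the fluoro member, -40.1 kcal/mol as that of the methoxy member; the difference comes to 2.0 kcal/mol, and the lower value belongs to the fluoro member. On paper, the methoxy member's reaction forwards and the fluoro member's backwards add up to an exchange, whose energy is the methoxy member's reaction energy less the fluoro member's. The fluoro member's reaction energy shifts by -2.1 kcal/mol between B3LYP-D3(BJ)/def2-SVP and ωB97M-V/def2-TZVP; the methoxy member's shifts by -2.2 kcal/mol; the difference between the two changes by 0.1 kcal/mol, from +2.1 kcal/mol to +2.0 kcal/mol. In this class, where 461 pairs of 357 reactions are counted, the median sizes are 0.8 kcal/mol for the shift of a reaction energy and 0.4 kcal/mol for the change of a difference; in eight pairs out of ten the change stays at 0.9 kcal/mol or less; ranking is possible at B3LYP-D3(BJ)/def2-SVP for 393 pairs: at ωB97M-V/def2-TZVP the ranking comes out the same in 382, opposite in none, too close to call in 11; this pair was itself counted. On a further pair from this class, carry the difference at B3LYP-D3(BJ)/def2-SVP over unchanged; eight times out of ten the difference at ωB97M-V/def2-TZVP lies within 0.9 kcal/mol of that; the lower member stays the lower in 382 of 393 pairs that can be ranked; the 0.4 kcal/mol of a difference compares with 0.8 kcal/mol for a reaction energy on its own: at least double; the accuracy of either level is not what these counts test. For this pair the rule is off by 0.1 kcal/mol, a miss within the 0.9 kcal/mol that covers eight pairs in ten; the ranking is the same both times: the fluoro member lies lower at B3LYP-D3(BJ)/def2-SVP and at ωB97M-V/def2-TZVP.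

How often such an estimate holds was counted on some computed cases of the class; for further cases it may hold less often.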